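Let us begin with the bonds, and you can trace them in `C[C:2](C[OH:8])([C:3](O)=[O:7])[CH3:4]>>C[C:2]1([C:3](O)([OH:7])[CH3:4])C[O:8]1`. C3-C4 forms, C2-O8 forms and O7-H8 forms. C2-C4 breaks and O8-H8 breaks. The double bond C3-O7 drops to a single bond.

What does that mean for the groups? In the reactant `C[C:2]([CH3:4])(C[OH:8])[C:3](=[O:7])O` the carbon C2 carries two methyl groups, the hydroxymethyl arm and the carboxylic acid group. One methyl carbon, C4, leaves C2 and ends up on the acid carbon C3. The hydroxyl oxygen O8 takes the place left on C2, so a ring of three atoms closes in the product `[CH3:4][C:3](O)([OH:7])[C:2]1(C)C[O:8]1`. The hydrogen H8 passes from O8 to the carbonyl oxygen O7, and C3 now bears two hydroxyl groups and a methyl group.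

And what do the reacting atoms look like at the saddle point? There they form a ring of six atoms.

The saddle point and the minima on both sides of it were optimised at B3LYP-D3(BJ)/def2-SVP in the gas phase. Every other level you will meet today is a single point on those structures. So here are the questions for you. How high is the barrier of this step? By how much does that number differ when another level is put to the same structures?

A word on convention before any energy: unless something else is named, an energy here is an electronic energy at B3LYP-D3(BJ)/def2-SVP in the gas phase, and a barrier is counted from the minimum at the reactant end of the path.

Take the dispersion term to start with: at B3LYP-D3(BJ)/def2-SVP, in electronic energy, the D3(BJ) dispersion term moves the barrier, counted from the minimum at the reactant end of the path, by 0.2 kcal/mol, which counts as about the same.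

What does the next level in our list do? In the calculation, set against B3LYP-D3(BJ)/def2-SVP, M06-2X/def2-TZVP//B3LYP-D3(BJ)/def2-SVP raises the barrier, counted from the minimum at the reactant end of the path, by 1.5 kcal/mol, both in electronic energy in the gas phase.

And the remaining one? Here, set against B3LYP-D3(BJ)/def2-SVP, ωB97M-V/def2-TZVP//B3LYP-D3(BJ)/def2-SVP moves the barrier, counted from the minimum at the reactant end of the path, by 0.0 kcal/mol, which counts as about the same, both in electronic energy in the gas phase.

Now you can have the barriers themselves, in that order of levels. The geometry's own level yields a barrier in electronic energy above the minimum at the reactant end of the path at B3LYP-D3(BJ)/def2-SVP in the gas phase that comes to 83.8 kcal/mol. With the dispersion term left out, the step has a barrier in electronic energy above the minimum at the reactant end of the path at B3LYP/def2-SVP//B3LYP-D3(BJ)/def2-SVP in the gas phase that comes to 83.6 kcal/mol. Next comes a barrier in electronic energy above the minimum at the reactant end of the path at M06-2X/def2-TZVP//B3LYP-D3(BJ)/def2-SVP in the gas phase that comes to 85.3 kcal/mol. The list of barriers closes with a barrier in electronic energy above the minimum at the reactant end of the path at ωB97M-V/def2-TZVP//B3LYP-D3(BJ)/def2-SVP in the gas phase that comes to 83.8 kcal/mol.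

What about the energy of the product end? The optimised minima give a reaction energy of 35.7 kcal/mol in electronic energy between the minima at the two ends of the path at B3LYP-D3(BJ)/def2-SVP in the gas phase. The computed value with the dispersion term left out is a reaction energy of 34.8 kcal/mol in electronic energy between the minima at the two ends of the path at B3LYP/def2-SVP//B3LYP-D3(BJ)/def2-SVP in the gas phase. Then you have a reaction energy of 29.9 kcal/mol in electronic energy between the minima at the two ends of the path at M06-2X/def2-TZVP//B3LYP-D3(BJ)/def2-SVP in the gas phase. The final entry is a reaction energy of 32.1 kcal/mol in electronic energy between the minima at the two ends of the path at ωB97M-V/def2-TZVP//B3LYP-D3(BJ)/def2-SVP in the gas phase.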